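Reactant end of the path, every bond still as drawn, and the whole reaction written out with its labels: `CO[C:2]1=[N:4][C@@H:7](c2ccc(Br)cc2)[CH2:3]1>>CO[C:2](/[N:4]=[CH:7]\c1ccc(Br)cc1)=[CH2:3]`. The step drawn here, read from left to right, is a four-electron ring opening of a 1-azetine.

Left side, then. The reactant is a single molecule built on a four-membered ring of three carbons and one nitrogen. Going round that ring by label: C2, N4, C7, C3, and back to C2. C2 and N4 share the ring's one double bond. N4 carries no hydrogen and no other group; its two neighbours are C2 and C7. C2 carries a methoxy group outside the ring, so this carbon has oxygen, nitrogen and carbon as its three neighbours. C3 is a plain methylene between C2 and C7, with two hydrogens and no other group. C7 is the stereocentre of the molecule: it carries one hydrogen and a phenyl ring, and that phenyl ring has a bromine at the para position, opposite the carbon attached to C7. So the aryl group stands directly on one end of the bond that is going to break, and the methoxy group stands on C2, the ring carbon joined to the other end of that bond, C3.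

Now the bonds. One bond breaks: C3-C7, the ring bond between the methylene carbon and the aryl-bearing carbon. No new bond forms between atoms that were apart; the other three changes are changes of order in bonds already there. C3-C2 rises to a double bond. N4-C7 rises to a double bond. C2-N4 drops to a single bond.

Reading the right side: the ring is gone, and an open chain runs C3, C2, N4, C7. C3 is now a terminal methylene, doubly bonded to C2. C2 still holds its methoxy group. N4 is doubly bonded to C7, which keeps its hydrogen and its bromophenyl group and is a stereocentre no longer. The two double bonds of the product are linked through the C2-N4 single bond. Every substituent stays on the atom that carried it, and one molecule goes in and one comes out.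

At B3LYP-D3(BJ)/def2-SVP in the gas phase: electronic energies, counted from the minimum at the reactant end of the path; a bond's progress is the share made of its change in Wiberg bond order between the path's two ends. The step has a barrier of 36.6 kcal/mol and a reaction energy of +4.8 kcal/mol. At the saddle point C3-C7 measures 2.23 Å (bond order 0.49). The 284 steps of its class, computed alike, have a median of 46% for how far the breaking bond has come at the saddle point, and eight of ten lie between 44% and 50%; here it is 51%: this step lies at the upper edge of that span, within a point of its end. Up to a reaction energy of -6.2 kcal/mol, their median, these steps make up the more downhill half, with saddle points at a median of 45%; the other half at 47%: in this class the bonds have come less far at the saddle points of the more downhill steps; this step is of the less downhill half. Its class beside two others computed alike, in the order of their median reaction energies; each gives that median and the median of how far the bonds have come at the saddle points: 1,461 steps of the kind a 1,3-dipolar cycloaddition of a nitrile oxide to an alkene: -34.6 kcal/mol, 26%; 299 steps of the kind a 1,3-dipolar cycloaddition of a sulfine (a thiocarbonyl oxide) to an alkene: -30.6 kcal/mol, 37%; this step's own class, 284 steps: -6.2 kcal/mol, 46%. On a next step of this step's class allow for 4 points to either side of the class's median: eight of ten or more of its steps lie within that; less far the more downhill that next step is. At the more reliable ωB97M-V/def2-TZVP the median reaction energy for the 1,3-dipolar cycloaddition of a nitrile oxide to an alkene would be about -45 kcal/mol in place of -34.6 kcal/mol. At ωB97M-V/def2-TZVP the median reaction energy for the 1,3-dipolar cycloaddition of a sulfine to an alkene would be about -27 kcal/mol in place of -30.6 kcal/mol.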